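`C[C:7]([CH3:9])=[CH:8]/[CH:6]=[N:3]/c1ccc(C(=O)C(F)(F)F)cc1`

The bonds to deal with are H9-N3, which forms, and H9-C9, which breaks, in the reaction `C[C:7]([CH3:9])=[CH:8]/[CH:6]=[N:3]/c1ccc(C(=O)C(F)(F)F)cc1>>C[C:7](=[CH2:9])/[CH:8]=[CH:6]\[NH:3]c1ccc(C(=O)C(F)(F)F)cc1`. As drawn, from left to right, this step is a [1,5] sigmatropic shift of hydrogen from a methyl group, cis to the imine carbon and facing the lone pair of nitrogen, to the nitrogen of a 1-azadiene, giving a dienamine. The reactant is an imine. N3 carries a benzene ring, and at the ring position opposite N3 stands a ketone carbonyl whose carbon also bears a trifluoromethyl group. N3 is double-bonded to C6, which carries one hydrogen and a single bond to C8. C8 carries one hydrogen and is double-bonded to C7. C7 carries two methyl groups, one unlabelled and one built on C9. The three hydrogens on C9 include H9, and the chain C9, C7, C8, C6, N3 links the carbon that loses it to the nitrogen that takes it. In the product, C6-N3 drops to a single bond, and N3 bears the former H9 alongside the benzene ring and C6. C8-C6 rises to a double bond, drawn with C7 and N3 cis. C7-C8 drops to a single bond. C9-C7 rises to a double bond, and C9 is left as a methylene end with two hydrogens. Barriers from the reactant at its lowest located minimum, in electronic energy, in the gas phase, on geometries optimised at B3LYP-D3(BJ)/def2-SVP. This step's barrier is 25.1 kcal/mol at B3LYP/def2-SVP and 24.5 kcal/mol at B3LYP-D3(BJ)/def2-SVP: it moves by -0.6 kcal/mol. Eight of ten of the 193 steps of its class computed alike show a move between -1.4 kcal/mol and -0.4 kcal/mol, with a median of -0.7 kcal/mol: this step lies inside that span. On a next step computed alike the B3LYP/def2-SVP barrier and the class's median together estimate the barrier that B3LYP-D3(BJ)/def2-SVP would give, allowance 0.7 kcal/mol: eight of ten or more of the steps counted came within the allowance. This step's own barriers, 25.1 kcal/mol at B3LYP/def2-SVP and 24.5 kcal/mol at B3LYP-D3(BJ)/def2-SVP, differ by 0.6 kcal/mol; the class's median added gives a sum of 24.4 kcal/mol, 0.1 kcal/mol away: within the allowance. This step is itself among the 193 steps counted.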